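Two bonds have to break in `O=[C:6]1[CH2:3][C@:5](c2ccccc2)(c2ccc(F)cc2)[O:1]1>>O=[C:6]=[CH2:3].Fc1ccc([C:5](c2ccccc2)=[O:1])cc1`: C3-C5 and O1-C6. The drawing shows no new bond between atoms that were apart. Instead, C3-C6 rises to a double bond, and C5-O1 rises to a double bond. The methylene carbon C3 stays joined to the carbonyl carbon C6, and the ring oxygen O1 stays joined to C5, the carbon that bears a phenyl and a fluorophenyl group. The four-membered ring of `O=C1C[C@](c2ccccc2)(c2ccc(F)cc2)O1` thus comes apart into two molecules, `C=C=O` and `O=C(c1ccccc1)c1ccc(F)cc1`.

As drawn, from left to right, this step is a [2+2] cycloreversion of a beta-lactone to a ketene and a carbonyl compound.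

The discussion of this case concerns energies alone; how far each of the two breaking bonds has gone at the saddle point is left open here. The saddle point and the minima on both sides were optimised at B3LYP-D3(BJ)/def2-SVP, and each further level enters as a single point on those geometries. Two questions stand at the start. How high does the saddle point lie above the lactone, and what separates the two sides of the reaction once the fragments have parted? What follows is electronic energy at B3LYP-D3(BJ)/def2-SVP in the gas phase wherever nothing else is named, with each barrier counted from the reactant at its lowest located minimum. For the saddle point, the calculation finds a barrier in electronic energy above the reactant at its lowest located minimum at B3LYP-D3(BJ)/def2-SVP in the gas phase that comes to 41.6 kcal/mol. The two sides of the reaction are separated by a reaction energy of 23.2 kcal/mol in electronic energy between the separate, relaxed molecules of the two sides at B3LYP-D3(BJ)/def2-SVP in the gas phase.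

The same two questions now come back, on those geometries. The saddle point is assigned a barrier in electronic energy above the reactant at its lowest located minimum at ωB97M-V/def2-TZVP//B3LYP-D3(BJ)/def2-SVP in the gas phase that comes to 50.6 kcal/mol. For the two sides, this case then has a reaction energy of 24.8 kcal/mol in electronic energy between the separate, relaxed molecules of the two sides at ωB97M-V/def2-TZVP//B3LYP-D3(BJ)/def2-SVP in the gas phase. Set against B3LYP-D3(BJ)/def2-SVP, ωB97M-V/def2-TZVP//B3LYP-D3(BJ)/def2-SVP raises the barrier, counted from the reactant at its lowest located minimum, by 9.0 kcal/mol, both in electronic energy in the gas phase.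

One level remains, and the same structures go into it unchanged. Its entry for the saddle point is a barrier in electronic energy above the reactant at its lowest located minimum at ωB97X-D/6-311+G(d,p)//B3LYP-D3(BJ)/def2-SVP in the gas phase that comes to 51.0 kcal/mol. Its entry for the two sides of the reaction is a reaction energy of 24.2 kcal/mol in electronic energy between the separate, relaxed molecules of the two sides at ωB97X-D/6-311+G(d,p)//B3LYP-D3(BJ)/def2-SVP in the gas phase. Set against B3LYP-D3(BJ)/def2-SVP, ωB97X-D/6-311+G(d,p)//B3LYP-D3(BJ)/def2-SVP raises the barrier, counted from the reactant at its lowest located minimum, by 9.4 kcal/mol, both in electronic energy in the gas phase.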